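What can I read off this step from its structures alone? Start with the groups at the reacting atoms in `C[c:7]1[n:11][n:2][cH:5][n:9][n:8]1.C[C:6]#[C:4]CO>>C[C@:7]12[N:11]=[N:2][C@H:5]([N:9]=[N:8]1)[C:4](CO)=[C:6]2C`: in the ring, C7 carries a methyl group and C5 a hydrogen, and on the triple bond, C6 carries a methyl group and C4 a hydroxymethyl group. The step drawn here, read from left to right, is a Diels-Alder reaction of an azine with an alkyne. The azine, `C[c:7]1[n:11][n:2][cH:5][n:9][n:8]1`, is a six-membered ring of four nitrogens and two carbons, drawn aromatic. Its two ring carbons are separated by a pair of nitrogens on each side. The alkyne, `C[C:6]#[C:4]CO`, is an open chain of four carbons that ends in a hydroxyl group. The product, `C[C:6]1=[C:4](CO)[C@H:5]2[N:9]=[N:8][C@:7]1(C)[N:11]=[N:2]2`, is a bicyclic molecule with C7 and C5 as its bridgeheads, joined by three two-atom bridges: N11 and N2, N8 and N9, C6 and C4. Two bonds form, C7-C6 and C5-C4, and no bond breaks. In the former ring, C7-N8, N9-C5, C7-N11 and N2-C5 each drops to a single bond, while N8-N9 and N11-N2 each rises to a double bond. C6-C4, a triple bond on the reactant side, is a double bond on the product side. Each of C7 and C5 has four single bonds on the product side.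

All energies are electronic energies in the gas phase; by reaction energy is meant the difference between the separate, relaxed molecules of the two sides; both levels are run on one set of geometries, from B3LYP-D3(BJ)/def2-SVP. From B3LYP/def2-SVP to B3LYP-D3(BJ)/def2-SVP this step's reaction energy goes from -29.6 kcal/mol to -39.7 kcal/mol: a shift of -10.1 kcal/mol. In this class, with 182 steps counted, the median shift is -8.8 kcal/mol and eight of ten fall between -11.0 kcal/mol and -6.9 kcal/mol; among those counted, this step lies inside that span. With a further step of this class in hand, take 8.8 kcal/mol off its reaction energy at B3LYP/def2-SVP to estimate the one at B3LYP-D3(BJ)/def2-SVP, usually to within 2.2 kcal/mol, as far as that span reaches from the median; it is the shift's spread that the margin measures: how near either level comes to the true value is another matter. Applied to this step, the rule turns -29.6 kcal/mol into -38.4 kcal/mol (less 8.8 kcal/mol); the value computed at B3LYP-D3(BJ)/def2-SVP is -39.7 kcal/mol; the difference, 1.3 kcal/mol, is inside the margin; without the median shift the two values lie 10.1 kcal/mol apart.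

How often such an estimate holds was counted on some computed cases of the class; for further cases it may hold less often.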